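What does this step build from its two molecules, which bonds does it make, and where does it stand within its class?

In `C[N-:1][N+:4]#[C:6]c1cc(F)cc(F)c1`, N1 carries a methyl group and the formal negative charge, and its neighbour N4 carries the formal positive charge and a triple bond to C6; C6 bears a phenyl ring with a fluorine at both meta positions. In `CS(=O)(=O)[C:5]#[N:8]`, methanesulfonyl cyanide, C5 bears the methylsulfonyl group and a triple bond to N8, and N8 is a terminal atom with no substituent. The step as drawn is `C[N-:1][N+:4]#[C:6]c1cc(F)cc(F)c1.CS(=O)(=O)[C:5]#[N:8]>>CS(=O)(=O)[c:5]1[n:1](C)[n:4][c:6](-c2cc(F)cc(F)c2)[n:8]1`. As drawn, from left to right, this step is a 1,3-dipolar cycloaddition of a nitrile imine to a cyano group.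

The product, `CS(=O)(=O)[c:5]1[n:1](C)[n:4][c:6](-c2cc(F)cc(F)c2)[n:8]1`, is a triazole, a five-membered ring of three nitrogen and two carbon atoms, with no formal charge anywhere. Two bonds form. C6-N8 is a new bond, joining the aryl-bearing end of the nitrile imine to the nitrogen of the cyano group. N1-C5 is a new bond, joining the methyl-bearing end of the nitrile imine to the carbon of the cyano group. C6-N4 and N8-C5 are triple as drawn on the left; on the right they are ring bonds, no longer triple, and no atom is lost from either. Around the ring the atoms stand as N1, N4, C6, N8, C5. The methyl group and the methylsulfonyl group now sit on adjacent ring atoms, N1 and C5, and N4 and N8 bear no substituent.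

One set of geometries, optimised at B3LYP-D3(BJ)/def2-SVP, serves both levels; electronic energies in the gas phase are used throughout; reaction energies are differences between the separate, relaxed molecules of the two sides. For this step the calculation gives a reaction energy of -92.4 kcal/mol at B3LYP/def2-SVP and of -100.0 kcal/mol at B3LYP-D3(BJ)/def2-SVP; the shift is -7.6 kcal/mol. Within the class, over 76 counted steps, shifts run from -7.6 kcal/mol to -4.6 kcal/mol in eight cases of ten, with a median of -6.4 kcal/mol; among those counted, this step lies at the lower end of that span. As to a further step of the class, its reaction energy at B3LYP/def2-SVP less 6.4 kcal/mol stands for the one at B3LYP-D3(BJ)/def2-SVP; 1.8 kcal/mol is the margin, that span's farthest reach from its median; the margin is on the shift between the two levels alone, not on how accurate either level is. Worked on this step, -92.4 kcal/mol less 6.4 kcal/mol makes -98.8 kcal/mol; the calculation at B3LYP-D3(BJ)/def2-SVP has -100.0 kcal/mol, 1.2 kcal/mol away, inside the margin; if the 6.4 kcal/mol is left out, the gap comes to 7.6 kcal/mol.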